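Seeing `C=[C:8]=[O:2].C[C:6](C)=[C:1]=O>>C=[C:8]1[O:2][C:1](=O)[C:6]1(C)C`, the forecaster thought that the electronics would decide which new bond would lead.

The step drawn here, read from left to right, is a [2+2] cycloaddition of two ketenes to a 4-alkylidene beta-lactone (the diketene type).

Partner A is `C=[C:8]=[O:2]`, which bears O2 and C8, and partner B is `C[C:6](C)=[C:1]=O`, which bears C1 and C6.

What must change can be read off the drawing. In the product, a new bond joins C6 to C8 and another joins C1 to O2. In the same change, C6-C1 drops to a single bond and C8-O2 drops to a single bond. The two methyl groups stay on C6, the carbonyl oxygen stays on C1, and the methylene end stays on C8. The product as drawn has a four-membered ring.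

Which contact should lead? The forecaster reasoned that C6 would be the electron-rich end of its cumulated system. It reasoned that C8 would be the electrophilic site next to O2. C6 should therefore reach toward C8 well ahead of any bonding between O2 and C1. O2 should become nucleophilic as charge flows into partner A. It should then close onto C1, which the forecaster judged to be a good acceptor.

Where should the transition state stand on the path? The forecaster expected a fairly advanced carbon-carbon contact and a barely begun carbon-oxygen contact. It concluded from the average of the two that the transition state would be central.

How high should the climb be? The forecaster reasoned that two cumulated systems would have to bend to assemble a four-membered ring. It judged that the electron-rich partner would ease that climb. The forecaster guessed a height for the barrier and a distance for each forming bond.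

What shape does the path take in the calculation? The path runs in one stage.

How close are the atoms at the top of the path? The optimised structure has a C6-C8 distance of 1.71 Å at the transition state. The forecast of 2.05 Å for C6-C8 is 0.34 Å longer than the calculated value. On the other contact the same structure has a C1-O2 distance of 2.40 Å. The forecast of 2.45 Å for C1-O2 is 0.05 Å longer than the calculated value and counts as a hit. For scale, the ring where the path ends has a C6-C8 distance of 1.52 Å at the product end of the path and a C1-O2 distance of 1.39 Å.

Distances alone leave the bonding itself open, and that comes next. By bond order is meant the Wiberg bond order in the IAO basis, by charge the IAO charge, at B3LYP-D3(BJ)/def2-SVP. The two forming bonds stand at a C6-C8 bond order of 0.65 at the transition state and a C1-O2 bond order of 0.13. The two bonds drawn double in the partners stand at a C6-C1 bond order of 1.18 and a C8-O2 bond order of 1.47. C6-C8 has made 67% of its change in bond order, and C1-O2 has made 13% of its change in bond order. On average the two forming bonds stand at 40% of their change in bond order. The blind forecast that the transition state would be central does not hold: the saddle point is early.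

Which way does electron density travel between the two molecules? Partner B has given up 0.48 e of charge at the transition state, and partner A has taken up 0.48 e of charge at the transition state. The frontier orbitals of the separate partners stand beside this: the gap from the HOMO of partner A to the LUMO of partner B at B3LYP-D3(BJ)/def2-SVP, 5.9 eV, is larger than the gap from the HOMO of partner B to the LUMO of partner A at B3LYP-D3(BJ)/def2-SVP, 4.8 eV.

What does the climb cost, and what pays for it? Energies are given in electronic energy at M06-2X/def2-TZVP//B3LYP-D3(BJ)/def2-SVP in the gas phase, unless something else is named, and a barrier is counted from the complex of the two partners. Each partner has to be deformed into its shape at the top of the path. The electronic distortion energy of partner A at B3LYP-D3(BJ)/def2-SVP in the gas phase, 29.7 kcal/mol, is larger than that of partner B, 14.9 kcal/mol. Against those two costs the calculation sets an electronic interaction energy of -26.8 kcal/mol between the two distorted partners at the transition state at B3LYP-D3(BJ)/def2-SVP in the gas phase.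

How much energy does the finished ring hold back from the start of the path? The calculation arrives at a -26.3 kcal/mol reaction energy in electronic energy between the minima at the two ends of the path at M06-2X/def2-TZVP//B3LYP-D3(BJ)/def2-SVP in the gas phase.

That leaves the height of the barrier itself. Keeping the structures of the saddle point and of the minima on both sides as B3LYP-D3(BJ)/def2-SVP gave them, the barrier in electronic energy above the complex of the two partners in the gas phase is 21.7 kcal/mol at B3LYP-D3(BJ)/def2-SVP, 20.7 kcal/mol at B3LYP-D3(BJ)/6-31G(d), 21.4 kcal/mol at M06-2X/6-31G(d), 21.1 kcal/mol at ωB97M-V/def2-TZVP and 22.2 kcal/mol at M06-2X/def2-TZVP. The blind forecast of 22.0 kcal/mol for the barrier in electronic energy above the complex of the two partners at M06-2X/def2-TZVP//B3LYP-D3(BJ)/def2-SVP in the gas phase lies 0.2 kcal/mol under the calculated value and counts as a hit.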